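How high is the barrier of the step `C/[CH:1]=[CH:3]/[C:4](N1C(=O)C=CC[C@H]1/C=C/c1ccccc1)=O.C(C[S-:8])O>>O=C1C=CC[C@H](N1/[C:4]([O-])=[CH:3]\[C@@H:1](C)[S:8]CCO)/C=C/c1ccccc1`, and how long is C1-S8 at its transition state?

On seeing the structures, the forecaster thought that the sulfur anion would push electron density through C3 and C4 onto the acyl oxygen. The forecaster was shown the drawings, the changing bonds, the method and the questions, but no number. The forecaster reasoned that the negative charge would pass from a soft sulfur onto a delocalised system centred on oxygen. In the forecaster's view the nitrogen shared its lone pair between two carbonyl groups. That sharing should make the carbonyl at C4 more electrophilic than in a simple amide, and it should help stabilise the enolate. The forecaster expected the methyl group on C1 to slow attack slightly by donating electron density to that carbon. It thought that losing the conjugation of the substituted alkene would cost energy as well. These effects should raise the barrier somewhat.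

In the gas phase, the partners should begin bound in an ion-dipole minimum. The forecaster reasoned that some of this binding would be given up as charge moved from sulfur into the pi system. A bare thiolate in the gas phase should be a very strong nucleophile, and the imide enolate should be a good charge sink. The forecaster concluded that these two features would keep the barrier down. The forecaster inferred that the forming bond would be much longer at the transition state than a finished carbon-sulfur single bond. It reasoned that the large sulfur atom would interact at long range.

The reaction is a conjugate addition of a thiolate to an unsaturated carbonyl compound. Structures and energies are those of a neural network potential named OrbMol v2. The potential approximates ωB97M-V/def2-TZVPD. Geometries and energies both carry a correction from a small network taught on similar steps at the potential's target DFT level. Counting starts at the two partners' complex, in gas-phase electronic energy.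

For the hydroxyethanethiolate meeting the substrate, the calculation arrives at a barrier that comes to 8.6 kcal/mol. The blind forecast of 7.0 kcal/mol for the barrier turned out 1.6 kcal/mol too low. The energy balance of this step shows a reaction energy of 3.3 kcal/mol between the path's two minima. One arrangement and conformer of the partners was followed, and a lower one is not ruled out.

Now the bonds. Wiberg bond orders and charges stem from GFN2-xTB. The three bonds on the question carry these values: C1-S8 with a bond order of 0.43 at the transition state, C1-C3 with a bond order of 1.45 and C3-C4 with a bond order of 1.29. On the two partners, the substrate has taken up electron density at the transition state, and the hydroxyethanethiolate has given up electron density at the saddle point.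

For the length of the new bond, the optimised structures show C1-S8 measuring 1.88 Å at the product end of the path and C1-S8 measuring 2.36 Å in the transition state. The forecast of 2.40 Å for C1-S8 proved 0.04 Å too long. Not drawn is a hydrogen bond at all three points, from a hydroxyl hydrogen to S8. The saddle point lies below the separated partners.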